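`CC(=O)[N-:4][N+:7](C)=[CH2:5].C1CC1[C:3]#[CH:2]`

Which bonds have to be made and which lost at C5, C2, N4 and C3 in `CC(=O)[N-:4][N+:7](C)=[CH2:5].C1CC1[C:3]#[CH:2]>>CC(=O)[N:4]1[N:7](C)[CH2:5][CH:2]=[C:3]1C1CC1`?

As drawn, from left to right, this step is a 1,3-dipolar cycloaddition of an azomethine imine to an alkyne.

Two bonds have to be made: C5-C2 forms and N4-C3 forms. No pair of bonded atoms comes apart, yet two further bonds change as drawn: C5-N7 drops to a single bond, and C2-C3, a triple bond on the reactant side, is a double bond on the product side. The azomethine imine `[CH2:5]=[N+:7](C)[N-:4]C(C)=O` is one neutral molecule with two formal charges, minus on N4 and plus on N7. Its atoms N4, N7 and C5 form a chain of three, and C5, at one end of it, is a methylene carbon. An acetyl group stands on N4 and a methyl group on N7. The alkyne `[CH:2]#[C:3]C1CC1` has a terminal carbon, C2, with one hydrogen, and an inner carbon, C3, that bears a cyclopropyl group. Each new bond joins one end of the chain to one carbon of the triple bond, so a ring closes through N4, N7, C5, C2 and C3. The product `CC(=O)N1C(C2CC2)=CCN1C` is a single molecule built on a five-membered ring, and both formal charges are gone.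

Both reaction energies are taken between the separate, relaxed molecules of the two sides, the reactant side's energy being taken off the product side's; the class is one in which two molecules become one; the geometries, the harmonic frequencies and the energies all come from one level, B3LYP-D3(BJ)/def2-SVP in the gas phase; 298.15 K, every species an ideal gas at 1 atm.

This step's reaction energy is -63.9 kcal/mol in electronic energy and -45.9 kcal/mol in free energy: a correction of +18.0 kcal/mol.

The entropy term alone comes to +14.7 kcal/mol: the product is one molecule where two moved and turned freely, and that motion is now vibration; the rest of the correction, +3.3 kcal/mol, is zero-point energy and thermal enthalpy.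

Across all classes, over 22,021 computed steps in which two molecules become one (none larger than 28 non-hydrogen atoms), the correction has a median of +18.1 kcal/mol, and four in five lie between +16.1 kcal/mol and +19.7 kcal/mol; so a step of no known class is estimated by its electronic reaction energy plus 18.1 kcal/mol, with 2.0 kcal/mol as the margin. That count is mostly of cycloadditions, though, and a whole class of any kind can lie outside its margin, often at about 15 kcal/mol.

+18.1 kcal/mol is the median correction of 137 counted steps of this one class; four in five of them lie from +16.6 kcal/mol to +19.4 kcal/mol; the step told here stands inside that range.

With the class known, add 18.1 kcal/mol to a further step's electronic reaction energy to get the one in free energy, with a margin of 1.5 kcal/mol, as far as that range reaches from the median; it is the correction's spread that the margin measures: how accurate the reaction energy is at this level is another matter.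

On this step, by the count of molecules alone, -63.9 kcal/mol plus 18.1 kcal/mol gives -45.8 kcal/mol, 0.1 kcal/mol from the computed -45.9 kcal/mol: inside the count's margin of 2.0 kcal/mol.

With the class's median instead, -63.9 kcal/mol plus 18.1 kcal/mol makes -45.8 kcal/mol, 0.1 kcal/mol away from the computed -45.9 kcal/mol, inside the class's margin of 1.5 kcal/mol; on this step neither rule is the closer.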